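What the forecaster had: the structures, the bonds that change, the level, the medium and the question. What it lacked: every number of the calculation. Start where it started, with the drawing: `COC[C@H]1C[C@H:4]2[CH:8]=[CH:7][C@@H:5]1[N:1]=[N:9]2>>COC[C@H]1C[CH:4]=[CH:8][CH:7]=[CH:5]1.[N:9]#[N:1]`.

The step drawn here, read from left to right, is a retro-Diels-Alder loss of dinitrogen from the bridged adduct of an azine and an alkene or allene.

Reading the left side: C4 and C5 are the two bridgeheads, and three bridges join them. One bridge is the azo unit, N9 and N1 doubly bonded to each other, with N9 on C4 and N1 on C5. Another is the pair C8 and C7, also doubly bonded, with C8 on C4 and C7 on C5. The remaining bridge is a methylene on C4 joined to a ring carbon on C5, and that ring carbon bears the methoxymethyl group. Two bonds break, C4-N9 and N1-C5. The nitrogen pair leaves as `N#N`, and what remains is the six-membered ring `COC[C@@H]1[CH:5]=[CH:7][CH:8]=[CH:4]C1`. In the drawing, C4-C8 and C5-C7 each rise to a double bond and C7-C8 drops to a single bond.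

The forecaster reasoned that dinitrogen was an exceptionally stable fragment to release. It reasoned that the carbon ring would gain a conjugated diene as well, and that the whole step would be strongly exergonic. It thought the bridged reactant would start high in energy, and that this would bring the barrier down further. From these points it guessed a figure for the barrier. The forecaster concluded that a step this exergonic should pass through an early transition state. The carbon-nitrogen bonds should then be stretched only moderately at the saddle point, short of full separation. It guessed a distance for each of them. The methoxymethyl group might make the C5 side marginally more willing to release its nitrogen, and N1-C5 should come out slightly longer than C4-N9.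

Now for the energies: energies are given in free energy (harmonic, 1 atm) at ωB97M-V/def2-TZVP//B3LYP-D3(BJ)/def2-SVP in the gas phase and a barrier is counted from the reactant at its lowest located minimum, unless something else is named. For the step as drawn, the calculation gives a barrier of 8.9 kcal/mol above the reactant at its lowest located minimum, in free energy (harmonic, 1 atm) at ωB97M-V/def2-TZVP//B3LYP-D3(BJ)/def2-SVP in the gas phase. The blind forecast of 24.0 kcal/mol for the barrier in free energy (harmonic, 1 atm) above the reactant at its lowest located minimum at ωB97M-V/def2-TZVP//B3LYP-D3(BJ)/def2-SVP in the gas phase turned out 15.1 kcal/mol too high. The full step carries a -53.2 kcal/mol reaction energy between the separate, relaxed molecules of the two sides, in free energy (harmonic, 1 atm) at ωB97M-V/def2-TZVP//B3LYP-D3(BJ)/def2-SVP in the gas phase.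

Next the geometry, bond by bond. The path opens with a C4-N9 distance of 1.52 Å at the reactant end of the path and reaches a C4-N9 distance of 1.81 Å at the transition state. The forecast of 2.06 Å for C4-N9 turned out 0.25 Å too long. For the other carbon-nitrogen bond, the path opens with an N1-C5 distance of 1.52 Å at the reactant end of the path and reaches an N1-C5 distance of 1.82 Å at the transition state. The forecast of 2.10 Å for N1-C5 turned out 0.28 Å too long.

How do the bonds stand at that saddle point? Bond orders are Wiberg bond orders in the IAO basis and charges are IAO charges, at B3LYP-D3(BJ)/def2-SVP. The two breaking bonds carry a bond order of 0.59 for C4-N9 at the transition state and a bond order of 0.59 for N1-C5. Around the carbon ring, the optimised structure has a bond order of 1.25 for C4-C8, a bond order of 1.25 for C5-C7 and a bond order of 1.59 for C7-C8. The nitrogen pair shows a bond order of 2.32 for N9-N1.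

On the charges, each atom goes beside itself. N9 carries a charge of -0.10 e on N9 at the reactant end of the path, next to a charge of -0.08 e on N9 at the transition state. C4 carries a charge of -0.05 e on C4 at the reactant end of the path, next to a charge of -0.06 e on C4 at the transition state.

As for the course of the path, along the path the bonds change in one stage, and along the path C4-N9 and N1-C5 change together. N1-C5 and C4-N9 are about equally far along at the transition state, with a synchronicity of 1.00 at the transition state. How far along is the structure at the saddle point? On average the two breaking bonds stand at 36% of their change in bond order at the transition state. The blind forecast that the transition state would be early holds: this is an early transition state.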